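`N[C:6](N)=[C:1](N)C[C:9](=O)[OH:8]`

Two amino groups sit on C6 and one on C1, and the methylene beside C1 carries C9, the carbon of a carboxylic acid group, in `N[C:6](N)=[C:1](N)C[C:9](=O)[OH:8]>>N[C:6](N)([OH:8])[C:1]1(N)C[C:9]1=O`. A carbon-carbon bond forms, a carbon-oxygen bond forms, a carbon-oxygen bond breaks and a carbon-carbon double bond becomes a single bond: this pattern the step shares with the other members of its class, steps that start from one molecule, all from a public data set, all recomputed alike. In the steps of one class the same bonds change and the same ones share an atom; the members have at most 10 non-hydrogen atoms.

What is the reactant? It is one open-chain molecule: an alkene whose double bond C6-C1 bears all three amino groups, with the acid carbon C9 joined to C1 through the methylene and O8 as the hydroxyl oxygen on C9.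

Which bonds change between the labelled atoms? C9-O8 breaks and C6-O8 forms, which carries the hydroxyl group from C9 to C6. C9-C1 forms, and C6-C1 drops to a single bond.

How do the reacting atoms stand at the saddle point? C1, C6, O8 and C9 form a ring of four atoms there.

What is new in the product? The product `N[C:6](N)([OH:8])[C:1]1(N)C[C:9]1=O` holds a three-membered ring of C1, C9 and the methylene carbon, with C9 as its carbonyl carbon. C1 now bears the amino group, two ring bonds and C6, and C6 bears two amino groups and the hydroxyl group.

Geometries from B3LYP-D3(BJ)/def2-SVP; on them electronic energies in the gas phase, barriers from the minimum at the reactant end of the path. The barrier of this step: 71.4 kcal/mol at M06-2X/def2-TZVP; 68.1 kcal/mol at ωB97M-V/def2-TZVP; the move, -3.3 kcal/mol. The class's own record, 125 steps computed alike: a median move of -2.7 kcal/mol, eight of ten from -3.8 kcal/mol to -1.8 kcal/mol: this step lies inside that span. The barrier at ωB97M-V/def2-TZVP of a next step computed alike is estimated by its barrier at M06-2X/def2-TZVP with the class's median added, give or take 1.1 kcal/mol: the sum lay that near in eight of ten or more of the steps counted. Left as it stands, this step's 71.4 kcal/mol at M06-2X/def2-TZVP lies 3.3 kcal/mol from its barrier at ωB97M-V/def2-TZVP; the sum with the median, 68.7 kcal/mol, is 0.6 kcal/mol off, within the allowance. This step is one of the 125 steps counted.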